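`FC(F)[C:2](=[S:3])[O:8][c:1]1ccccc1`

C1-S3 has to form and C1-O8 has to break. Those two bonds are my job, and I write them into the drawing straight away: `FC(F)[C:2](=[S:3])[O:8][c:1]1ccccc1>>FC(F)[C:2]([S:3][c:1]1ccccc1)=[O:8]`. The step drawn here, read from left to right, is a 1,3 shift of an aryl group from oxygen to sulfur in O-aryl thiono compounds.

On the left, C1 is a carbon of the phenyl ring, and it is bonded to O8. O8 is bonded to C2. C2 holds S3 by a double bond and also carries the difluoromethyl group. On the right, C1 is bonded to S3 instead. O8-C2 rises to a double bond. C2-S3 drops to a single bond.

I count neighbours to be sure. C2 has three on both sides: O8, S3 and the carbon of the difluoromethyl group. O8 has two on the left and one on the right. S3 has one on the left and two on the right. So C1 changes partner, from O8 to S3, and C2 keeps its difluoromethyl group. Nothing else in the ring changes in the drawing.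

The drawing gives me connections and nothing else. Heights and distances have to come from the calculation. I fix my terms now. Energies are given in electronic energy at B3LYP-D3(BJ)/def2-SVP in the gas phase and a barrier is counted from the minimum at the reactant end of the path, unless something else is named. Also, by bond order is meant the Wiberg bond order in the IAO basis, by charge the IAO charge.

I take the path from the reactant end to the product end. I keep my eyes on C1, the one carbon that changes partner. What lengths and bond orders do C1-S3 and C1-O8 have on the climb? 25% into the stretch of the path in which the bonds change, the electronic energy at B3LYP-D3(BJ)/def2-SVP in the gas phase stands at 34.1 kcal/mol above the minimum at the reactant end of the path; C1-S3 is 2.47 Å long (bond order 0.20), C1-O8 is 1.68 Å long (0.71).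

Where does the transition state lie? The transition state lies at 47% of the stretch of the path in which the bonds change.

How high does it stand? The climb comes out as a barrier of 43.1 kcal/mol above the minimum at the reactant end of the path, in electronic energy at B3LYP-D3(BJ)/def2-SVP in the gas phase. Beside it stands a barrier of 45.3 kcal/mol above the minimum at the reactant end of the path, in electronic energy at ωB97M-V/def2-TZVP//B3LYP-D3(BJ)/def2-SVP in the gas phase.

How far have the bond changes come at the transition state? Judged by how far the bond changes have come at the transition state, 54% on average (under 40% early, over 60% late), the transition state is central; the per cent of the stretch says where it lies on the way, which is another measure. The path has a single stage.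

I return to C1. Then, beyond the transition state, what do C1-S3 and C1-O8 show? 75% into the stretch of the path in which the bonds change, the electronic energy at B3LYP-D3(BJ)/def2-SVP in the gas phase stands at 31.6 kcal/mol above the minimum at the reactant end of the path; C1-S3 is 2.17 Å long (bond order 0.83), C1-O8 is 2.15 Å long (0.10).

At 75% of that stretch the path is not yet at its end: the energy there lies 42.3 kcal/mol above the minimum at the product end of the path. The calculation gives a reaction energy that comes to -10.7 kcal/mol between the minima at the two ends of the path, in electronic energy at B3LYP-D3(BJ)/def2-SVP in the gas phase.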